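`[Cl:7][C:4][Cl:3].CC(C)(c1ccc(C(F)(F)F)cc1)[C:1]#[CH:2]`

Bonds to make: C4-C2 and C4-C1, both new, in `[Cl:7][C:4][Cl:3].CC(C)(c1ccc(C(F)(F)F)cc1)[C:1]#[CH:2]>>CC(C)(c1ccc(C(F)(F)F)cc1)[C:1]1=[CH:2][C@@:4]1([Cl:7])[Cl:3]`. Bonds to break outright: none as drawn. C2-C1 drops to a double bond, from the triple bond of the alkyne. Left of the arrow stand two molecules. One is the carbene, a single carbon C4 with two chlorine atoms, Cl3 and Cl7, and no other neighbour. The other is a terminal alkyne, with C1 and C2 as the two carbons of the triple bond. Right of the arrow stands one molecule, which contains a three-membered carbon ring. As drawn, from left to right, this step is an addition of a singlet carbene to an alkyne (a cyclopropene forms).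

Now the reacting atoms, one at a time. C4 is the atom that both new bonds share. As drawn it has two neighbours on the left of the arrow and four on the right: Cl3, Cl7, C1 and C2. Both chlorines stay on C4 from start to finish, and no other substituent reaches that carbon. C2 is the unsubstituted end of the alkyne: it carries one hydrogen, and that hydrogen stays on it in the product. C1 is the substituted end: it carries a quaternary carbon. That quaternary carbon bears two methyl groups and a benzene ring, and the benzene ring has a trifluoromethyl group para to the point of attachment. So the two ends of the triple bond are unlike as drawn: a hydrogen on C2, a quaternary carbon on C1. The carbene has two identical substituents on its one carbon, so swapping Cl3 and Cl7 gives the same drawn molecule.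

The methyl groups, the benzene ring and the trifluoromethyl group touch none of the bonds that change here; they are carried through as they stand. Nothing leaves: the product contains every atom of both molecules. In the product C1 and C2 stay joined, now by the ring double bond, and each is also bonded to C4, which closes the ring. C4 is the ring carbon that bears both chlorines, C2 the ring carbon that bears the hydrogen, and C1 the ring carbon that bears the quaternary carbon.

Counted from the complex of the two partners, the energies are electronic, at B3LYP-D3(BJ)/def2-SVP in the gas phase; how far a bond has come is measured by the share made of its change in Wiberg bond order from end to end of the path. This step's barrier is 3.7 kcal/mol and its reaction energy -67.1 kcal/mol. At the saddle point C4-C2 measures 2.61 Å (bond order 0.26) and C4-C1 measures 2.16 Å (bond order 0.27). There the two forming bonds have come 25% of their way on the mean; in its class, 45 steps computed alike, the median is 26% and eight of ten lie between 18% and 31%: this step lies inside that span. Of these steps the half with a reaction energy of -66.8 kcal/mol or under has its saddle points at a median of 26%, the other half at 24%: 2 points apart, the more downhill half the further along, but step by step the tie runs the other way (a correlation of +0.56 between reaction energy and progress): in this class the two halves do not part clearly; this step is of the more downhill half. Its class beside two others computed alike, in the order of their median reaction energies; each gives that median and the median of how far the bonds have come at the saddle points: this step's class, 45 steps: -66.8 kcal/mol, 26%; a 1,3-dipolar cycloaddition of a sulfine (a thiocarbonyl oxide) to an alkene, 299 steps: -30.6 kcal/mol, 37%; a retro-hetero-Diels-Alder loss of carbon dioxide from a 3,6-dihydro-2-pyranone to a diene, 409 steps: -0.4 kcal/mol, 53%. A next step of this step's class has 8 points to allow for around the class's median: eight of ten or more of its steps keep within that. At the more reliable ωB97M-V/def2-TZVP the median reaction energy for the 1,3-dipolar cycloaddition of a sulfine to an alkene would be about -27 kcal/mol in place of -30.6 kcal/mol.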